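`[CH2:2]=[N+:1]=[N-:6].C[C:9]([N+](=O)[O-])=[CH2:4]>>C[C@@:9]1([N+](=O)[O-])[N:6]=[N:1][CH2:2][CH2:4]1`

`[CH2:2]=[N+:1]=[N-:6].CCO[C:9](C)=[CH2:4]>>CCO[C@:9]1(C)[N:6]=[N:1][CH2:2][CH2:4]1`

Taken from left to right as drawn, the one reaction is a 1,3-dipolar cycloaddition of a diazo compound to an alkene and so is the other.

Both reactions start from the same diazo compound, the chain of C2, N1 and N6, with a formal positive charge on N1 and a formal negative charge on N6. Its partner in both is an alkene with the double bond C4-C9 and a methyl group on C9. On the right-hand side of each reaction stands a single molecule, a five-membered ring of C9, N6, N1, C2 and C4, in which N1 and N6 carry no formal charge. The right-hand side has two bonds that the left-hand side lacks: C2-C4 and N6-C9. C2-N1 drops to a single bond, and so does C4-C9. The one group that changes is the second substituent on C9: a nitro group in the nitro member, an ethoxy group, bonded through its oxygen, in the ethoxy member. On both sides of both reactions this group stands directly on C9, an atom whose bonds change.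

The reaction energies compared are electronic ones, from the single level B3LYP-D3(BJ)/def2-SVP; one definition serves both members: right-hand side less left-hand side, taken between the separate, relaxed molecules of the two sides; the structures of reactants and products were optimised once, in the gas phase, and both media use them; two reaction energies within 1.0 kcal/mol of each other are too close to call; otherwise the more negative one is named as the lower. In the gas phase the nitro member shows a reaction energy of -33.6 kcal/mol, the ethoxy member one of -30.3 kcal/mol; the two differ by 3.3 kcal/mol, with the nitro member the lower. In a conductor-like polarizable continuum model of toluene, -33.9 kcal/mol is computed as the reaction energy of the nitro member, -31.1 kcal/mol as that of the ethoxy member; the nitro member's reaction energy is the lower of the two, by 2.8 kcal/mol. On paper, the ethoxy member's reaction forwards and the nitro member's backwards add up to an exchange, whose energy is the ethoxy member's reaction energy less the nitro member's. The step from the gas phase to the conductor-like model of toluene changes the reaction energy of the nitro member by -0.3 kcal/mol and that of the ethoxy member by -0.8 kcal/mol; the difference was +3.3 kcal/mol and becomes +2.8 kcal/mol: a change of 0.5 kcal/mol. The count for this class covers 132 pairs built from 150 reactions: the median sizes are 0.9 kcal/mol for the shift of a reaction energy and 0.3 kcal/mol for the change of a difference; in eight pairs out of ten the change stays at 0.7 kcal/mol or less; of 92 pairs with a lower member in the gas phase, that member is still the lower in the conductor-like model of toluene in 88, the other one in none, and the call is too close in 4; this pair is part of that count. For a pair of the class that was not counted, take the difference as it stands in the gas phase and use that value in the conductor-like model of toluene: eight pairs out of ten stay within 0.7 kcal/mol; of the 92 ranked pairs the ranking survives in 88; the 0.3 kcal/mol of a difference compares with 0.9 kcal/mol for a reaction energy on its own: at least double; the accuracy of the continuum model is not what these counts test. Held against that rule, this pair's difference changes by 0.5 kcal/mol, within the rule's 0.7 kcal/mol; and the nitro member keeps the lower reaction energy from the gas phase to the conductor-like model of toluene.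

How often such an estimate holds was counted on some computed cases of the class; for further cases it may hold less often.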